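Start with what hangs on the reacting atoms in `COC(=O)[CH:3]=[N+:4]=[N-:9].c1ccc(N=[C:7]=[S:8])cc1>>COC(=O)[C@@H:3]1[N:4]=[N:9][S:8]/[C:7]1=N\c1ccccc1`: the ester group sits right on C3, which also carries one hydrogen, and C7 is flanked by S8 and by the nitrogen bearing the phenyl ring. The ester group and the phenyl ring come through the drawing unchanged; the changes sit among C3, N4, N9, C7 and S8. As drawn, from left to right, this step is a 1,3-dipolar cycloaddition of a diazo compound to an isothiocyanate. Partner A is `COC(=O)[CH:3]=[N+:4]=[N-:9]`, which bears C3, N4 and N9, and partner B is `[S:8]=[C:7]=Nc1ccccc1`, which bears C7 and S8.

Two bonds form, C3-C7 and N9-S8, and they close a five-membered ring. In the drawing, C3-N4 drops to a single bond, and C7-S8 drops to a single bond. Now the questions a chemist puts to this drawing: do the two new bonds grow in step, which partner gives up electrons, and what does the whole thing cost? Throughout, by bond order is meant the Wiberg bond order in the IAO basis, by charge the IAO charge, at B3LYP-D3(BJ)/def2-SVP.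

The transition state in the calculation has the reacting atoms in a ring of five atoms, with C3-C7 at 1.98 Å and N9-S8 at 2.71 Å at the transition state. The finished ring has a C3-C7 distance of 1.53 Å at the product end of the path and an N9-S8 distance of 1.85 Å. How far has each new bond come? C3-C7 has made 49% of its change in bond order at the transition state, and N9-S8 has made 23% of its change in bond order. Along the path N9-S8 lags behind C3-C7. Is this one event or two? The path has a single stage, with a synchronicity of 0.64 at the transition state. Where does the saddle point lie between the two ends? This is an early transition state. The two bonds drawn as giving way stand at a C3-N4 bond order of 1.17 at the transition state and a C7-S8 bond order of 1.55.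

Which way do the electrons go? Partner A has given up 0.30 e of charge at the transition state, and partner B has taken up 0.30 e of charge at the transition state. On the ester-bearing carbon, the calculation places -0.28 e on C3 at the reactant end of the path and -0.16 e on C3 at the transition state.

Now the cost. The level here is ωB97M-V/def2-TZVP//B3LYP-D3(BJ)/def2-SVP in the gas phase and the kind of energy electronic energy with zero-point energy, save where another is named; a barrier is measured from the complex of the two partners. On that footing the calculation comes to a barrier of 27.5 kcal/mol at ωB97M-V/def2-TZVP//B3LYP-D3(BJ)/def2-SVP in the gas phase, in electronic energy with zero-point energy, above the complex of the two partners. What does it take to bend each partner into shape? The electronic distortion energy of partner A at B3LYP-D3(BJ)/def2-SVP in the gas phase, 16.1 kcal/mol, is smaller than that of partner B, 22.2 kcal/mol. Counted from the separated molecules, the 16.1 kcal/mol of electronic energy to distort partner A, the 22.2 kcal/mol of electronic energy to distort partner B and the electronic interaction energy of -18.5 kcal/mol between them add up to the barrier of 19.8 kcal/mol in electronic energy above the separated molecules at B3LYP-D3(BJ)/def2-SVP in the gas phase. And where does the step end? The step ends with a 0.1 kcal/mol reaction energy at ωB97M-V/def2-TZVP//B3LYP-D3(BJ)/def2-SVP in the gas phase, in electronic energy with zero-point energy, between the minima at the two ends of the path.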